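I start with what the forecaster could see: the structures, the bonds that change, the level, the medium and what was asked. It saw no number of the calculation. So I write down the step as drawn.

`CC[C:4]#[C:5][CH2:1][O:3][S:7]C(C)(C)C>>CC[C:4](=[C:5]=[CH2:1])[S@:7](C(C)(C)C)=[O:3]`

The step drawn here, read from left to right, is a [2,3]-sigmatropic rearrangement of a propargylic sulfenate to an allenyl sulfoxide.

I read the left side. O3 is bonded to C1 and to S7. S7 carries a tert-butyl group. C4 and C5 share the triple bond, and C4 carries the ethyl group. Now the right side. C4-S7 forms and C1-O3 breaks. C5-C1 rises to a double bond, and O3-S7 rises to a double bond. C4-C5 is triple on the left and double on the right. C4, C5 and C1 now make up the allene. The reacting atoms C4, C5, C1, O3 and S7 form a ring of five atoms at the transition state.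

Now the forecast, in short. The forecaster reasoned that the sulfur-oxygen double bond gained should outweigh the weak sulfur-oxygen single bond lost. The forecaster judged that the step should be clearly exothermic. The forecaster concluded that the transition state should resemble the reactant. It reasoned that the tert-butyl group outside the ring should do little to the barrier. It thought that the ethyl group on C4 should stabilize the developing allene. The forecaster guessed a value for the barrier from the class of the shift. It pictured the carbon-oxygen bond as stretched but still clearly interacting. It pictured the carbon-sulfur bond as still long and barely formed. The forecaster concluded that these two lengths should point to an early transition state.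

I turn to the calculation, and I fix the energy convention straight away. Unless the sentence names something else, read every energy as electronic energy at ωB97M-V/def2-TZVP on geometries from B3LYP-D3(BJ)/def2-SVP in the gas phase and every barrier as measured from the minimum at the reactant end of the path.

How high is the saddle point? The calculation gives a 22.8 kcal/mol barrier at ωB97M-V/def2-TZVP//B3LYP-D3(BJ)/def2-SVP in the gas phase, in electronic energy, above the minimum at the reactant end of the path. The blind forecast of 17.0 kcal/mol for the barrier in electronic energy above the minimum at the reactant end of the path at ωB97M-V/def2-TZVP//B3LYP-D3(BJ)/def2-SVP in the gas phase was 5.8 kcal/mol too low.

Next, the forming bond. The optimised product has a C4-S7 distance of 1.85 Å at the product end of the path. The saddle point shows a C4-S7 distance of 2.34 Å at the transition state. The forecast of 2.40 Å for C4-S7 was 0.06 Å too long, which counts as a hit.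

I go on to the breaking bond. It starts from a C1-O3 distance of 1.43 Å at the reactant end of the path. The computed saddle point has a C1-O3 distance of 1.97 Å at the transition state. The forecast of 1.95 Å for C1-O3 was 0.02 Å too short, which counts as a hit.

I want charges and bond orders next. The charges are IAO charges and the bond orders are of Wiberg's kind, in the IAO basis, at B3LYP-D3(BJ)/def2-SVP.

I take sulfur and oxygen, the pair that stays bonded. S7 starts with a charge of 0.27 e on S7 at the reactant end of the path and then carries a charge of 0.64 e on S7 at the transition state. O3 starts with a charge of -0.50 e on O3 at the reactant end of the path and then carries a charge of -0.68 e on O3 at the transition state.

Now the bonds at the saddle point. I read C4-S7 with a bond order of 0.39 and C1-O3 with a bond order of 0.41. The other three are C5-C1 with a bond order of 1.47, O3-S7 with a bond order of 1.15 and C4-C5 with a bond order of 2.29.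

How far have the two drawn changes come? C4-S7 stands at 48% of its change in bond order, and C1-O3 stands at 57% of its change in bond order. The two forming and breaking bonds have made 52% of their change in bond order on average. The calculation also assigns a synchronicity of 0.91 at the transition state. Along the path the bonds change in one stage.

That leaves the look of the saddle point. The blind forecast that the transition state would be early does not hold: the transition state is central.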